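`C[Si](C)(C)/[CH:8]=[CH:3]/[CH2:2][B:4](Cl)Cl>>C[Si](C)(C)[C@H:8]([CH:3]=[CH2:2])[B:4](Cl)Cl`

`CC(C)(C)/[CH:8]=[CH:3]/[CH2:2][B:4](Cl)Cl>>CC(C)(C)[C@@H:8]([CH:3]=[CH2:2])[B:4](Cl)Cl`

The two reactions drawn here belong to one class: read from left to right, each is a 1,3-borotropic shift of an allylboron compound.

The single change between the two structures is the group on C8: trimethylsilyl in the trimethylsilyl member, tert-butyl in the tert-butyl member. The trimethylsilyl group is joined to C8 through its silicon atom, the tert-butyl group through a central carbon, and each of those atoms bears three methyl groups. The rest of the two reactants is drawn alike. Each has a three-carbon chain running C2, C3, C8, with a trans double bond between C3 and C8 and a methylene at C2. That methylene carries B4, a boron atom with two chlorine atoms on it.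

In both reactions B4-C8 forms and B4-C2 breaks, so the boron atom changes ends of the chain. C3-C8 drops to a single bond and C2-C3 rises to a double bond. The changed group therefore sits directly on a reacting atom, C8, the carbon that gains the bond to boron. In each product C8 bears one hydrogen, the changed group, the boron atom with its two chlorines, and a vinyl group made of C3 and C2. C8 is a stereocentre there, drawn as one enantiomer.

No lower barrier is named where the two lie within 1.0 kcal/mol; one set of geometries, from B3LYP-D3(BJ)/def2-SVP, serves both levels; both members' barriers are counted from the reactant at its lowest located minimum; the barriers are told in electronic energy, in the gas phase.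

At B3LYP/def2-SVP one finds a barrier of 24.7 kcal/mol for the trimethylsilyl member and of 26.9 kcal/mol for the tert-butyl member; the trimethylsilyl member's is the lower by 2.2 kcal/mol.

At B3LYP-D3(BJ)/def2-SVP, the trimethylsilyl member has a barrier of 21.2 kcal/mol and the tert-butyl member one of 23.9 kcal/mol, a gap of 2.7 kcal/mol with the trimethylsilyl member as the lower.

The change from B3LYP/def2-SVP to B3LYP-D3(BJ)/def2-SVP moves the trimethylsilyl member's barrier by -3.5 kcal/mol and the tert-butyl member's by -3.0 kcal/mol; the tert-butyl member's barrier less the trimethylsilyl member's makes a gap of +2.2 kcal/mol before the change and of +2.7 kcal/mol after, a move of 0.5 kcal/mol.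

Over 90 counted pairs, made of 91 reactions of this class, a gap moves by 0.8 kcal/mol in the median where a barrier moves by 2.5 kcal/mol (sizes alone), and by 1.1 kcal/mol or less in eight pairs of ten; of the 57 pairs whose gap is called at B3LYP/def2-SVP, the order is kept at B3LYP-D3(BJ)/def2-SVP by 52, turned round by none and too close to call for 5; this pair is one of those counted.

As for a further pair of this class, what the gap is at B3LYP/def2-SVP serves as the estimate at B3LYP-D3(BJ)/def2-SVP, and 1.1 kcal/mol is what eight of ten keep within; the barriers themselves move at least twice as far: 2.5 kcal/mol in the median against 0.8 kcal/mol; the 1.1 kcal/mol comes from the spread of the gaps' moves and holds nothing of the error of either level.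

Here the gap moves by 0.5 kcal/mol and so lies within the 1.1 kcal/mol that eight of ten keep; the trimethylsilyl member has the lower barrier at B3LYP/def2-SVP and at B3LYP-D3(BJ)/def2-SVP alike: the order holds.

How often such an estimate holds was counted on some computed cases of the class; for further cases it may hold less often.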